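I start with what is drawn. The first molecule is `COC(=O)[N-:9][N+:7](C)=[CH2:4]`. N9 carries the negative formal charge and sits next to a methyl carbamate carbonyl. N7 carries the positive formal charge and a methyl group. C4 is a bare methylene end, drawn with a double bond to N7. The second molecule is `O=C[CH:5]=[CH2:2]`. C5 bears the aldehyde group. C2 is the free methylene end of the alkene.

Now the product, `COC(=O)[N:9]1[N:7](C)[CH2:4][C@@H:5](C=O)[CH2:2]1`. It holds a five-membered ring. C4-C5 forms. N9-C2 forms. C4-N7 drops to a single bond. C5-C2 drops to a single bond. The formal charges on the two nitrogens are gone. The saddle point has the endo shape, and the enal is s-cis in it.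

So the step is clear. What is open? How high is the barrier? And which number do I mean when I say that word?

I need a convention before any number. Here, energies are given in electronic energy at ωB97M-V/def2-TZVP//B3LYP-D3(BJ)/def2-SVP in the gas phase, unless something else is named, and a barrier is counted from the separated molecules.

I begin with the bare quantity. The saddle point comes out with a -1.7 kcal/mol barrier in electronic energy above the separated molecules at ωB97M-V/def2-TZVP//B3LYP-D3(BJ)/def2-SVP in the gas phase. I note the sign and move on.

Next correction. Zero-point energy is the vibrational energy that a molecule keeps even in its lowest quantum state. As computed, going from electronic energy to electronic energy with zero-point energy at B3LYP-D3(BJ)/def2-SVP in the gas phase raises the barrier, counted from the separated molecules, by 2.0 kcal/mol. The result is a 0.3 kcal/mol barrier in electronic energy with zero-point energy above the separated molecules at ωB97M-V/def2-TZVP//B3LYP-D3(BJ)/def2-SVP in the gas phase.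

Then the thermal terms. For this step, going from electronic energy to enthalpy at B3LYP-D3(BJ)/def2-SVP in the gas phase raises the barrier, counted from the separated molecules, by 1.3 kcal/mol. That leaves a -0.4 kcal/mol barrier in enthalpy above the separated molecules at ωB97M-V/def2-TZVP//B3LYP-D3(BJ)/def2-SVP in the gas phase.

I go one kind further. What does this change do to the number? For the same step, going from electronic energy to free energy (harmonic, 1 atm) at B3LYP-D3(BJ)/def2-SVP in the gas phase raises the barrier, counted from the separated molecules, by 15.1 kcal/mol. The same saddle point now carries a 13.4 kcal/mol barrier in free energy (harmonic, 1 atm) above the separated molecules at ωB97M-V/def2-TZVP//B3LYP-D3(BJ)/def2-SVP in the gas phase.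

The standard state is the next choice. With the other one, the calculation finds an 11.5 kcal/mol barrier in free energy (harmonic, 1 M) above the separated molecules at ωB97M-V/def2-TZVP//B3LYP-D3(BJ)/def2-SVP in the gas phase.

One choice remains, the treatment of the low modes. I take both standard states again. At the one, I get an 11.7 kcal/mol barrier in free energy (low modes after Grimme, 1 M) above the separated molecules at ωB97M-V/def2-TZVP//B3LYP-D3(BJ)/def2-SVP in the gas phase. At the other, the geometry is unchanged and the quoted value is a 13.6 kcal/mol barrier in free energy (low modes after Grimme, 1 atm) above the separated molecules at ωB97M-V/def2-TZVP//B3LYP-D3(BJ)/def2-SVP in the gas phase.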